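`CCc1nn2c([CH:1]=[O:4])c(-c3ccccc3)nc2s1.[RuH:5]<-1<-2<-3<-4<-5<-6([O]CC[NH:3]1C)<-[c]1(C)[cH]6[c]2([cH]3[c]4([cH]15)C)C`

Directly on Ru5 sit the hydride H5 and the amine nitrogen N3, which carries H3 and a methyl group. The partner is an aldehyde, C1 bonded to O4, hanging on a fused heteroaromatic ring system that also bears a phenyl group. Here is the step: `CCc1nn2c([CH:1]=[O:4])c(-c3ccccc3)nc2s1.[RuH:5]<-1<-2<-3<-4<-5<-6([O]CC[NH:3]1C)<-[c]1(C)[cH]6[c]2([cH]3[c]4([cH]15)C)C>>CCc1nn2c([CH2:1][OH:4])c(-c3ccccc3)nc2s1.[Ru:5]<-1<-2<-3<-4<-56(<-[c]7([cH]1[c]2([cH]3[c]4(C)[cH]57)C)C)[O]CC[N:3]6C`. The ligands of Ru5 at the start include mesitylene and an amino alkoxide. What happens here is the reduction of a carbonyl group by a ruthenium hydride and the amine bound beside it. By the drawing, C1-H5 and O4-H3 form while Ru5-H5 and N3-H3 break. Note to self: in the final form the aldehyde has become a primary alcohol on the fused ring system, and N3 keeps its methyl group and the chain back to the alkoxide oxygen. The origin of the structures and energies is the neural network potential OrbMol v2. At the start and at the end the two molecules lie together as one complex. Just this step of the cycle was calculated. The aromatic ring on C1 points away from the ring ligand of Ru5, and the opposite arrangement was not computed.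

The forecaster had the structures, the type of step, the method and a remark on the start, and no number. The forecaster reasoned that the electron-rich mesitylene ring and the anionic alkoxide oxygen made hydride H5 strongly donating, while the protonated amine N3 supplied an acidic H3. It pictured the start as a hydrogen-bonded encounter pair, with H3 already reaching toward O4 and the carbonyl activated early. It judged C1 open as an aldehyde carbon and the methyl on N3 only a mild hindrance. It weighed the electron-rich fused ring, which blunted the carbonyl somewhat, against the ring nitrogens and the phenyl group, which kept it reasonably receptive. It expected a low barrier, with the hydride moving through a compact cyclic arrangement and the proton following almost in concert. At the saddle point it expected hydride transfer to lead, with Ru5-H5 stretched only modestly and the forming bond from C1 still long. For the overall energy it reasoned that losing the carbon-oxygen double bond and its conjugation roughly cancelled against the new alcohol and its strong hydrogen bond to the unsaturated amido metal centre, leaving the step slightly uphill.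

Okay, now the calculation. OrbMol v2 aims to copy ωB97M-V/def2-TZVPD, and a small network taught at that level on similar steps corrected its electronic energies. The electronic energies include no zero-point energy, and a hydrogen moves in this step. The scale is gas-phase electronic energy, from the starting form. The step costs a climb of 16.0 kcal/mol to the saddle point. The barrier is counted from a single arrangement and conformer of the partners, and a lower one may exist. The end lies 2.0 kcal/mol above the start, which leaves 14.0 kcal/mol for the reverse step.

Next, the geometry. The hydride still bridges metal and carbon at the transition state, nearer to carbon, while the proton is on the move. At the top of the barrier C1-H5 reads 1.20 Å, and Ru5-H5 is 1.96 Å at the top of the barrier. O4-H3 stands at 1.41 Å at the top of the barrier, and N3-H3 is 1.13 Å at the top of the barrier. O4-C1 is 1.33 Å at the top of the barrier, and at the top of the barrier Ru5-N3 comes to 2.13 Å. The angle Ru5-H5-C1 is 135° at the top of the barrier, and the angle N3-H3-O4 measures 169° at the top of the barrier. No bond lengths are given for the start and the end, as too few were checked. A stop on the way, at an ion pair in which only the hydride has moved, is not ruled out by this method, and it would mean a second saddle point.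

Scorecard time for the forecaster. The guess for the barrier, 6.0 kcal/mol, was 10.0 kcal/mol too low. On end minus start the forecaster named 1.0 kcal/mol, which is 1.0 kcal/mol too low. The guess for C1-H5 in the transition structure, 1.60 Å, ended up 0.40 Å too long. For Ru5-H5 at the saddle the guess came to 1.70 Å, 0.26 Å too short.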